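The question is which bonds change in the ring opening `C[C:1]1=[CH:2][C:3](=O)[C@@:8]1(C)C1OCCO1>>C/[C:1]([CH:2]=[C:3]=O)=[C:8](/C)C1OCCO1`, and how high the barrier of this step stands. C3-C8 breaks, and it is the one bond that has to be cut. Three other bonds change their order: C3-C2 rises to a double bond, C1-C8 rises to a double bond, and C2-C1 drops to a single bond. No bond forms between atoms that are unbonded in the reactant.

The reactant is a cyclobutenone, and its four-membered ring consists of C1, C2, C3 and C8. C1 carries a methyl group and is joined by a double bond to C2, which carries the one ring hydrogen. C3 is the carbonyl carbon. C8 is a stereocentre bonded to C1 and C3, and it bears a methyl group and a dioxolane ring, attached through the acetal carbon of that ring.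

Cutting C3-C8 removes the four-membered ring, so the product is open-chained at these atoms. Every atom of the reactant is still present, so the step is an isomerisation. The carbonyl oxygen stays on C3, the two methyl groups stay on C1 and C8, and the dioxolane ring stays on C8. In the product, C3 has two double bonds, one to C2 and one to its oxygen. This end of the molecule is a ketene, and the whole product is a vinylketene. C8 is no longer a stereocentre, but the drawn product has a defined double-bond geometry: the two methyl groups stand on opposite sides of C1-C8, so C2 shares a side with the methyl group on C8.

Each number in a solvent rests on single points at the gas-phase geometries, in electronic energy at B3LYP-D3(BJ)/def2-SVP, and is set against the gas phase; the barrier is counted from the minimum at the reactant end of the path; up to 0.5 kcal/mol counts as about the same. The calculation gives this ring opening a barrier of 29.5 kcal/mol in the gas phase. In the conductor-like model acetonitrile raises the barrier by 2.1 kcal/mol and toluene raises it by 1.1 kcal/mol. In SMD acetonitrile raises the barrier by 2.3 kcal/mol and toluene raises it by 1.3 kcal/mol. For each solvent the two continuum models, the conductor-like one and SMD, give barriers within 0.5 kcal/mol of each other. Charges are IAO charges. The labelled atoms are, as drawn, the ring atoms C1, C2, C3 and C8 of the reactant: C3-C8 breaks, C3-C2 and C1-C8 rise to double bonds, and C2-C1 drops to a single bond. The labelled atoms bear 0.18 e more charge, whatever its sign, at the transition state than at the reactant end of the path. In every 100 steps computed alike whose labelled atoms bear over 0.10 e more charge, signs aside, at the transition state, acetonitrile in the conductor-like model lowers the barrier in 64, raises it in 15 and leaves it about the same in 21: this step belongs to the 15 with the higher barrier; in SMD acetonitrile raises this step's barrier.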